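In `C[CH2:7][OH:3].COC[N:6]=[C:5](C)C>>C[CH:7]=[O:3].COC[NH:6][CH:5](C)C`, C7 of ethanol carries a methyl group, the oxygen O3 with its hydrogen H3, the hydrogen H7 and one further hydrogen. The partner is an imine of acetone: C5 carries two methyl groups and is joined to N6 by a double bond. N6 carries a methoxymethyl group, bound through its methylene end, with the ether oxygen one atom away from the nitrogen. No hydrogen stands on N6 or on C5 in the imine, and both must arrive from the alcohol. The alcohol hands over two hydrogens in this step, one from its oxygen and one from its carbon. At the oxygen end, O3-H3 breaks and H3-N6 forms, carrying H3 across to the nitrogen. At the carbon end, H7-C7 breaks and H7-C5 forms, carrying H7 across to the imine carbon. C7-O3 rises to a double bond, and the alcohol leaves as acetaldehyde. C5-N6 drops to a single bond, and the imine leaves as a secondary amine whose N6 now bears the former H3 and whose C5 now bears the former H7.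

Of this reaction's class 54 reactions are computed by us and summarised on a card (the numbers of one class's reactions, counted together); each is, as drawn, an uncatalysed transfer of two hydrogens from an alcohol to an imine; these reactions all pair an alkanol, a primary alcohol, or a secondary alcohol with a methyl group on the carbinol carbon, with an imine of formaldehyde, an N-methyl aldimine of another aldehyde or an imine of acetone; they have 7 to 11 non-hydrogen atoms in all. Measured from the separated molecules, every barrier here is an electronic energy at ωB97M-V/def2-TZVP//B3LYP-D3(BJ)/def2-SVP in the gas phase. The card's barriers: median 29.4 kcal/mol; eight in ten from 28.1 kcal/mol to 31.3 kcal/mol. As an estimate for a member left out, the median of the others has a mean absolute error of 1.0 kcal/mol; for 85% of the members it lies within two kcal/mol. This reaction's own estimate, made without it, is 29.5 kcal/mol. The calculation on this reaction itself puts the barrier at 27.0 kcal/mol. This reaction's barrier falls under the lower end of the span of eight of ten of the card's barriers. The estimate came out 2.5 kcal/mol too high, a miss larger than the card's mean error of 1.0 kcal/mol. At the saddle point, H7-C5 spans 1.51 Å to 1.54 Å over the card's middle eight tenths, is estimated at 1.53 Å and calculated at 1.57 Å; H3-N6 spans 1.10 Å to 1.16 Å over the card's middle eight tenths, is estimated at 1.14 Å and calculated at 1.13 Å; H7-C7 spans 1.26 Å to 1.29 Å over the card's middle eight tenths, is estimated at 1.28 Å and calculated at 1.24 Å; O3-H3 spans 1.32 Å to 1.47 Å over the card's middle eight tenths, is estimated at 1.37 Å and calculated at 1.41 Å.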